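The hydrogen member: `CC(C)O[C:7](=[O:2])[CH:6]=[C:5]=[O:3].[CH2:10]=[O:4]>>CC(C)O[C:7]1=[CH:6][C:5](=[O:3])[O:4][CH2:10][O:2]1`

The methoxycarbonyl member: `CC(C)O[C:7](=[O:2])[CH:6]=[C:5]=[O:3].COC(=O)[CH:10]=[O:4]>>COC(=O)[C@H:10]1[O:2][C:7](OC(C)C)=[CH:6][C:5](=[O:3])[O:4]1`

The pair shown is made of two reactions of a single class: from left to right as drawn, a [4+2] cycloaddition of an alpha-oxoketene with a carbonyl compound to a 1,3-dioxin-4-one each time.

I start with what both reactions share. The left-hand side of each holds the same alpha-oxoketene: an isopropoxy group on C7, O2 double-bonded to C7, then C6 with its one hydrogen, then C5, the ketene carbon, double-bonded to O3. Beside it stands a carbonyl compound with the double bond C10-O4. The right-hand side of each is one molecule, and nothing is split off. That molecule holds a six-membered ring. The ring runs from O2 through C7, C6, C5, O4 and C10 and back to O2.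

The bond changes are the same in both reactions. Two bonds form, O2-C10 and C5-O4. C10-O4 drops to a single bond, and so do O2-C7 and C6-C5. C7-C6 rises to a double bond, so the ring carries one carbon-carbon double bond, with the isopropoxy group on C7.

The one group that is changed sits on C10. The hydrogen member has a hydrogen there, and the methoxycarbonyl member has a methoxycarbonyl group; the other substituent on C10 is a hydrogen in both. On the left-hand side this group stands directly on the carbonyl carbon. On the right-hand side it stands directly on the ring carbon between O2 and O4. Either way, it sits on an atom whose bonds change.

Structures are not part of the comparison: reactants and products are those optimised at B3LYP-D3(BJ)/def2-SVP for both levels; for both members the reaction energy is taken between the separate, relaxed molecules of the two sides, right-hand side less left-hand side; what is compared throughout is the electronic reaction energy in the gas phase; which member has the lower, that is the more negative, reaction energy is said only for differences above 1.0 kcal/mol.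

At M06-2X/def2-TZVP the hydrogen member shows a reaction energy of -25.7 kcal/mol, the methoxycarbonyl member one of -22.9 kcal/mol; the difference comes to 2.8 kcal/mol, and the lower value belongs to the hydrogen member.

At ωB97M-V/def2-TZVP the reaction energy of the hydrogen member is -23.1 kcal/mol and that of the methoxycarbonyl member -21.3 kcal/mol; the difference comes to 1.8 kcal/mol, and the lower value belongs to the hydrogen member.

Subtracting the hydrogen member's reaction energy from the methoxycarbonyl member's gives the energy of a formal exchange: the methoxycarbonyl member's reaction forwards, the hydrogen member's backwards.

On going from M06-2X/def2-TZVP to ωB97M-V/def2-TZVP the reaction energy of the hydrogen member shifts by +2.6 kcal/mol, the one of the methoxycarbonyl member by +1.6 kcal/mol; that takes the difference from +2.8 kcal/mol to +1.8 kcal/mol: a change of 1.0 kcal/mol.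

Within the class (824 counted pairs from 468 reactions), 0.3 kcal/mol is the median size of a difference's change, 1.9 kcal/mol that of a reaction energy's shift; in eight pairs out of ten the change is 0.5 kcal/mol or less; a lower member can be named at M06-2X/def2-TZVP in 567 pairs: at ωB97M-V/def2-TZVP the same member is lower in 527, the other in none, and the call is too close in 40; that count includes this pair.

For a pair of the class that was not counted, take the difference at ωB97M-V/def2-TZVP to be its value at M06-2X/def2-TZVP: within 0.5 kcal/mol of that value eight times out of ten; of the 567 ranked pairs the ranking survives in 527; for a single reaction energy the median shift is 1.9 kcal/mol, two times the difference's 0.3 kcal/mol or more; what is measured is the change of level, not the error of either level.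

This pair's own difference changes by 1.0 kcal/mol between the two settings, outside the rule's 0.5 kcal/mol; at M06-2X/def2-TZVP as at ωB97M-V/def2-TZVP, the lower reaction energy belongs to the hydrogen member.

How often such an estimate holds was counted on some computed cases of the class; for further cases it may hold less often.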